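What sits on the reacting atoms as drawn? In `CC(=O)/[CH:4]=[N+:8](/C)[O-:3]`, C4 carries an acetyl group and a double bond to N8, and N8 carries a methyl group and O3. In `COB(OC)[CH:7]=[CH2:6]`, C7 carries the dimethoxyboryl group, and C6 is a methylene end. The step as drawn is `CC(=O)/[CH:4]=[N+:8](/C)[O-:3].COB(OC)[CH:7]=[CH2:6]>>COB(OC)[C@@H:7]1[O:3][N:8](C)[C@@H:4](C(C)=O)[CH2:6]1`.

As drawn, from left to right, this step is a 1,3-dipolar cycloaddition of a nitrone to an alkene.

What has to change? C4-C6 and O3-C7 form. C6-C7 drops to a single bond, and so does C4-N8. The drawn product holds a ring of five atoms. The transition state examined here is endo, with the acetyl carbonyl group s-trans to the C4-N8 double bond.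

What should the climb cost? The forecaster reasoned that the acetyl group should make C4 electrophilic. It mistakenly reasoned that the boryl group should leave C6 as the electron-rich end of the vinyl unit, when in fact that group is a pi acceptor and makes C6 the electron-poor end. A reasonably favorable path was expected from this supposed pairing.

And what should the step release? The forecaster reasoned that two pi bonds would become two new single bonds, and that the step would release energy. The weak nitrogen-oxygen single bond was expected to temper that release. The forecaster expected the acetyl and boryl groups to trim it slightly through lost conjugation.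

Before any number, what exactly is being quoted? Here, energies are given in electronic energy at ωB97M-V/def2-TZVP//B3LYP-D3(BJ)/def2-SVP in the gas phase and a barrier is counted from the separated molecules, unless something else is named.

So how high is the saddle point? The calculation finds a 7.3 kcal/mol barrier in electronic energy above the separated molecules at ωB97M-V/def2-TZVP//B3LYP-D3(BJ)/def2-SVP in the gas phase. As for the height of the climb, the blind forecast of 13.0 kcal/mol for the barrier in electronic energy above the separated molecules at ωB97M-V/def2-TZVP//B3LYP-D3(BJ)/def2-SVP in the gas phase came out 5.7 kcal/mol too high.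

What do other levels give for the same saddle point? Level after level on the same structures (the saddle point and the minima on both sides, from B3LYP-D3(BJ)/def2-SVP), the barrier in electronic energy above the separated molecules in the gas phase reads 2.1 kcal/mol at B3LYP-D3(BJ)/def2-SVP, 11.8 kcal/mol at B3LYP/6-31G(d), 5.6 kcal/mol at PBE0-D3(BJ)/def2-TZVP, 9.4 kcal/mol at ωB97X-D/def2-TZVP and 7.3 kcal/mol at ωB97M-V/def2-TZVP.

How far does each stand from the level of the geometry? In electronic energy in the gas phase, the change from B3LYP-D3(BJ)/def2-SVP to B3LYP/6-31G(d)//B3LYP-D3(BJ)/def2-SVP raises the barrier, counted from the separated molecules, by 9.7 kcal/mol. In electronic energy in the gas phase, the change from B3LYP-D3(BJ)/def2-SVP to PBE0-D3(BJ)/def2-TZVP//B3LYP-D3(BJ)/def2-SVP raises the barrier, counted from the separated molecules, by 3.5 kcal/mol. In electronic energy in the gas phase, the change from B3LYP-D3(BJ)/def2-SVP to ωB97X-D/def2-TZVP//B3LYP-D3(BJ)/def2-SVP raises the barrier, counted from the separated molecules, by 7.3 kcal/mol.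

Where does the step lead? The path ends with a reaction energy of -22.8 kcal/mol in electronic energy between the minima at the two ends of the path at ωB97M-V/def2-TZVP//B3LYP-D3(BJ)/def2-SVP in the gas phase. The same path shows a reaction energy of -15.3 kcal/mol in electronic energy between the minima at the two ends of the path at B3LYP-D3(BJ)/def2-SVP in the gas phase. The separated molecules show a reaction energy of -31.5 kcal/mol in electronic energy between the separate, relaxed molecules of the two sides at ωB97M-V/def2-TZVP//B3LYP-D3(BJ)/def2-SVP in the gas phase. The blind forecast of -27.0 kcal/mol for the reaction energy in electronic energy between the separate, relaxed molecules of the two sides at ωB97M-V/def2-TZVP//B3LYP-D3(BJ)/def2-SVP in the gas phase came out 4.5 kcal/mol too high.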